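One partner, `[CH2:3]=[CH:4]O`, is a two-carbon alkene whose carbon C4 carries a hydroxyl group, while C3 is an unsubstituted methylene end. The other partner, `[CH3:9][C:6]1(C#N)[CH2:1]O1`, is a three-membered ring made of an oxygen atom, the methylene carbon C1 and the quaternary carbon C6. C6 bears a cyano group and the methyl carbon C9, and H9 is one of the hydrogens on C9. In the product `[CH2:9]=[C:6](C#N)O[CH2:1][CH:4]([CH3:3])O` the ring oxygen remains attached to both C1 and C6 and links them as an ether. Read against the labelled reaction `O[CH:4]=[CH2:3].N#C[C:6]1([CH3:9])O[CH2:1]1>>N#C[C:6](O[CH2:1][CH:4](O)[CH3:3])=[CH2:9]`, the changes are these. C3-H9 forms and C4-C1 forms. C9-H9 breaks and C1-C6 breaks. C6-C9 rises to a double bond, and C4-C3 drops to a single bond. At the transition state the reacting atoms close a ring of six.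

From the structures alone one would expect a costly transfer. The forecaster reasoned that the ring gives up its carbon-carbon bond and not the weaker carbon-oxygen bond. It reasoned that the migrating hydrogen comes from an unactivated methyl group, and, mistakenly, that the polarity of the enol should be poorly suited to taking up a hydrogen at C3, which is in fact the enol's nucleophilic carbon and its usual site of protonation. The forecaster thought that the cyano group would delocalise the electron density gathering on C6 as the ring bond is cut. The forecaster concluded that C1-C6 would lengthen first, and that H9 should shift only once the methyl group had become acidic enough. The saddle point was expected roughly midway, since the forecaster pictured both the breaking bonds and the new double bond as partly developed there. A single passage with no resting plateau was expected, and the barrier should be high.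

Two conventions come before the numbers. For the energies, barriers are counted from the complex of the two partners; unless something else is named they are given in electronic energy, in the gas phase, at B3LYP-D3(BJ)/def2-SVP. For the bonds, the bond orders are of Wiberg's kind, in the IAO basis.

The place to look on the reactant side of the summit is H9 between its two carbons, with the ring bond beside it: at 26% of the stretch of the path in which the bonds change the electronic energy at B3LYP-D3(BJ)/def2-SVP in the gas phase is 58.3 kcal/mol above the complex of the two partners, with C3-H9 at 1.44 Å (bond order 0.37), C4-C1 at 2.38 Å (0.16), C9-H9 at 1.38 Å (0.56), C1-C6 at 1.69 Å (0.73). Where does the summit itself stand? The transition state lies at 37% of the stretch of the path in which the bonds change. Its height in the calculation is a barrier of 64.7 kcal/mol in electronic energy above the complex of the two partners at B3LYP-D3(BJ)/def2-SVP in the gas phase. A single-point energy on the same geometry yields a barrier of 73.5 kcal/mol in electronic energy above the complex of the two partners at ωB97M-V/def2-TZVP//B3LYP-D3(BJ)/def2-SVP in the gas phase. On the height, the blind forecast of 52.0 kcal/mol for the barrier in electronic energy above the complex of the two partners at B3LYP-D3(BJ)/def2-SVP in the gas phase came out 12.7 kcal/mol too low.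

Beyond the summit the distance to watch is the one from C4 to C1, next to what is left of the three-membered ring: at 76% of the stretch of the path in which the bonds change the electronic energy at B3LYP-D3(BJ)/def2-SVP in the gas phase is 41.2 kcal/mol above the complex of the two partners, with C3-H9 at 1.10 Å (bond order 0.91), C4-C1 at 2.09 Å (0.74), C9-H9 at 1.95 Å (0.05), C1-C6 at 2.07 Å (0.09).

Which bonds can be put in sequence? The computed path shows that along the path C4-C1 lags behind C3-H9. The same holds for the other bond of the hydrogen, where along the path C4-C1 lags behind C9-H9. As for the ring bond and the methyl hydrogen, the blind forecast that C1-C6 would change before C9-H9 along the path has the numbers leaning against it: they put C9-H9 ahead, though not by enough on every measure for a firm call. The forecast that the transition state would be central holds: judged by how far the bond changes have come, the transition state is central. Regarding the form of the path, the forecast that the path would run in one stage holds: along the path the bonds change in one stage.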